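Which bonds have to be made and broken in `CC(=O)[C:2]#[N+:8][O-:4].C[C:3](C)=[N:7]CC#N>>CC(=O)[C:2]1=[N:8][O:4][C:3](C)(C)[N:7]1CC#N`?

The step drawn here, read from left to right, is a 1,3-dipolar cycloaddition of a nitrile oxide to an imine.

The two new bonds are C2-N7 and O4-C3. Between the labelled atoms, the drawing shows no connection broken outright; two multiple bonds lose bond order instead. C2-N8, drawn triple on the left, is drawn double on the right, and N7-C3 drops to a single bond.

The left side holds two molecules. The nitrile oxide `CC(=O)[C:2]#[N+:8][O-:4]` is a chain of C2, N8 and O4, with a formal plus charge on N8 and a formal minus charge on O4, and an acetyl group sits on C2. The imine `C[C:3](C)=[N:7]CC#N` has two methyl groups on C3, and N7 bears a methylene group that carries a cyano group.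

The right side holds one molecule, `CC(=O)[C:2]1=[N:8][O:4][C:3](C)(C)[N:7]1CC#N`, and it has no formal charges. Its five-membered ring runs from C2 through N8, O4, C3 and N7 and closes back to C2. In this ring, C3 has O4, N7 and the two methyl groups as its four neighbours, and N7 is bonded to three carbons: C2, C3 and the methylene carbon.

The comparison is of electronic energies in the gas phase; the geometries come from B3LYP-D3(BJ)/def2-SVP and stay the same at both levels; a reaction energy is the difference between the separate, relaxed molecules of the two sides. This step's reaction energy reads -45.9 kcal/mol at B3LYP-D3(BJ)/def2-SVP and -49.5 kcal/mol at ωB97M-V/def2-TZVP; that is a shift of -3.6 kcal/mol. In this class, with 74 steps counted, the same change of level shifts the reaction energy by -4.7 kcal/mol in the median, by -6.1 kcal/mol to -3.9 kcal/mol in eight of ten; this step, one of those counted, lies over that span. For a further step in this class, take 4.7 kcal/mol off its reaction energy at B3LYP-D3(BJ)/def2-SVP to estimate the one at ωB97M-V/def2-TZVP, usually to within 1.4 kcal/mol, as far as that span reaches from the median; that margin is on the change of level alone. This step by the rule: -45.9 kcal/mol less 4.7 kcal/mol comes to -50.6 kcal/mol; at ωB97M-V/def2-TZVP the calculation gives -49.5 kcal/mol, a gap of 1.1 kcal/mol, inside the margin; a step beyond the span's end nearer the median can still lie inside the margin, which is the span's longer side.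

How often such an estimate holds was counted on some computed cases of the class; for further cases it may hold less often.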